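Start at the reactant end, with every bond still as drawn in `[H]/N=[CH:1]/[C:7](=[O:5])[C:8](C)=[C:3](N)N`. The imine carbon C1 is attached to the carbonyl carbon C7, which carries O5. C7 is joined to C8, the carbon with the methyl group, and C8 is double-bonded to C3, the carbon that holds the two amino groups. The product is `[H]/N=[CH:1]/[C:3](N)(N)[C:8](C)=[C:7]=[O:5]`. Reading one structure against the other, the imine group has moved along the chain. C7-C1 breaks and C3-C1 forms. In the drawn structures C3-C8 drops to a single bond and C7-C8 rises to a double bond, which leaves C7 doubly bonded on both sides, to C8 and to O5. C3 ends up with four single bonds: to the two nitrogens, to C8 and to C1.

At the transition state C1, C7, C8 and C3 make a ring of four atoms, and O5 hangs outside it. That leaves several things open for a chemist who wants to know what this shift looks like on the way. How long are the old bond and the new bond at a point on the climb? Where along the path does the top lie? How high is it? And where do the atoms stand at the far end of the stretch?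

Two conventions are needed to follow the path. For the bonds, by bond order is meant the Wiberg bond order in the IAO basis, by charge the IAO charge. For the energies, unless something else is named, an energy here is an electronic energy at B3LYP-D3(BJ)/def2-SVP in the gas phase, and a barrier is counted from the minimum at the reactant end of the path.

The place to look on the way up is C1 and its two partners, C7 on one side and C3 across the ring. In the calculation, 27% into the stretch of the path in which the bonds change, the electronic energy at B3LYP-D3(BJ)/def2-SVP in the gas phase stands at 54.6 kcal/mol above the minimum at the reactant end of the path; C3-C1 is 2.32 Å long (bond order 0.09), C7-C1 is 1.78 Å long (0.71).

Next comes the question of the top. As for its position, the transition state lies at 53% of the stretch of the path in which the bonds change. Judged by how far the bond changes have come, the transition state is central. On the shape of the whole change, along the path the bonds change in one stage.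

How high is that top? The path's own level yields a barrier in electronic energy above the minimum at the reactant end of the path at B3LYP-D3(BJ)/def2-SVP in the gas phase that comes to 64.9 kcal/mol. A single-point energy on the same geometries gives a barrier in electronic energy above the minimum at the reactant end of the path at ωB97M-V/def2-TZVP//B3LYP-D3(BJ)/def2-SVP in the gas phase that comes to 62.5 kcal/mol.

What remains is the product side. The thing to watch there is again C1, now with its distance to C3 and its distance to the carbon it came from, C7. In the computed path, 99% into the stretch of the path in which the bonds change, the electronic energy at B3LYP-D3(BJ)/def2-SVP in the gas phase stands at 38.9 kcal/mol above the minimum at the reactant end of the path; C3-C1 is 1.63 Å long (bond order 0.88), C7-C1 is 2.37 Å long (0.03).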